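The reaction under discussion is `Fc1cccc([N+:8]([CH-:3][CH:9]=[CH2:6])=[CH2:7])c1>>Fc1cccc([N:8]2[CH:3]=[CH:9][CH2:6][CH2:7]2)c1`. On the left, N8 carries a formal positive charge and three substituents: a benzene ring with a fluorine atom meta to N8, the methylene end C7 joined by a double bond, and C3, which bears the formal negative charge. C3 in turn is bonded to C9, and C9 is joined by a double bond to the methylene end C6. Read along the connectivity, C7, N8, C3, C9 and C6 form a chain of five atoms whose two termini are the methylene carbons.

The step drawn here, read from left to right, is a 1,5-electrocyclisation of a C-vinyl azomethine ylide.

As drawn, one new bond appears: C7-C6 forms and joins the two termini. N8-C7 drops to a single bond, C9-C6 drops to a single bond, and C3-C9 rises to a double bond. The product `Fc1cccc(N2C=CCC2)c1` holds a five-membered ring with the nitrogen in it, and it carries no formal charges.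

How high is the saddle point between these two structures? And when one saddle point can be quoted as several correct numbers, what does each of them count?

Energies are given in electronic energy at ωB97M-V/def2-TZVP//B3LYP-D3(BJ)/def2-SVP in the gas phase, unless something else is named, and a barrier is counted from the reactant at its lowest located minimum. For the closure of C7-C6, the calculation finds a barrier in electronic energy above the reactant at its lowest located minimum at ωB97M-V/def2-TZVP//B3LYP-D3(BJ)/def2-SVP in the gas phase that comes to 7.1 kcal/mol.

The same structures can also be evaluated at other levels. Side by side, the barrier in electronic energy above the reactant at its lowest located minimum in the gas phase, always with the saddle point and the minima on both sides as optimised at B3LYP-D3(BJ)/def2-SVP, comes to 8.7 kcal/mol at B3LYP-D3(BJ)/def2-SVP, 9.3 kcal/mol at B3LYP/6-31G(d), 8.3 kcal/mol at M06-2X/6-311+G(d,p), 8.3 kcal/mol at ωB97X-D/def2-TZVP and 7.1 kcal/mol at ωB97M-V/def2-TZVP. Each of the remaining levels can then be set against the level of the geometries themselves. In electronic energy in the gas phase, the change from B3LYP-D3(BJ)/def2-SVP to B3LYP/6-31G(d)//B3LYP-D3(BJ)/def2-SVP moves the barrier, counted from the reactant at its lowest located minimum, by 0.6 kcal/mol, which counts as about the same. In the same way, in electronic energy in the gas phase, the change from B3LYP-D3(BJ)/def2-SVP to M06-2X/6-311+G(d,p)//B3LYP-D3(BJ)/def2-SVP moves the barrier, counted from the reactant at its lowest located minimum, by 0.4 kcal/mol, which counts as about the same. The third comparison has the same form: in electronic energy in the gas phase, the change from B3LYP-D3(BJ)/def2-SVP to ωB97X-D/def2-TZVP//B3LYP-D3(BJ)/def2-SVP moves the barrier, counted from the reactant at its lowest located minimum, by 0.4 kcal/mol, which counts as about the same.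

Where does the step lead? The path ends at the ring product. The step has a reaction energy in electronic energy between the minima at the two ends of the path at ωB97M-V/def2-TZVP//B3LYP-D3(BJ)/def2-SVP in the gas phase that comes to -49.4 kcal/mol. The path also shows a reaction energy in electronic energy between the minima at the two ends of the path at B3LYP-D3(BJ)/def2-SVP in the gas phase that comes to -44.1 kcal/mol.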